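`CC[N:4]=[N+:3]=[N-:9].c1coc(C[C:8]#[CH:2])n1`

The ring of atoms in which the bonds change has five members, N4, N3, N9, C2 and C8, and the reaction as drawn is `CC[N:4]=[N+:3]=[N-:9].c1coc(C[C:8]#[CH:2])n1>>CC[n:4]1[n:3][n:9][cH:2][c:8]1Cc1ncco1`. Three of these atoms belong to ethyl azide, a chain of three nitrogens. N4 carries the ethyl group and is doubly bonded to N3, which bears a formal positive charge; N3 is doubly bonded to N9, the end atom, which bears a formal negative charge. The other two belong to the partner, a terminal alkyne whose triple bond runs between C8 and C2. C2 is the end of the alkyne and carries one hydrogen. C8 carries a methylene group, and that methylene is joined to an oxazole ring at the ring carbon between its oxygen and its nitrogen. The azide adds across the triple bond: two bonds form, N4-C8 and N9-C2, and no bond breaks. The five atoms now make up a triazole ring free of formal charges, in which N4 bears the ethyl group, C8 the methylene and C2 its hydrogen.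

For this reaction's class there is a card (the numbers of one class's reactions, counted together), made from 52 reactions that we computed ourselves; as drawn, each is a 1,3-dipolar cycloaddition of an azide to an alkyne; all of them pair an azide with a terminal alkyne; for each the path counted is the one that bonds the substituted carbon of the alkyne to the substituted nitrogen of the azide. What changes across the card's reactions: the group on the azide's nitrogen and the group on the methylene carbon beside a terminal triple bond; apart from that they are drawn alike. At ωB97M-V/def2-TZVP//B3LYP-D3(BJ)/def2-SVP in the gas phase, all energies are electronic; a barrier counts from the separated molecules. From 16.4 kcal/mol to 19.3 kcal/mol run the middle eight tenths of the card's barriers; the median of all is 18.0 kcal/mol. The card's test on itself: each member is left out in turn and given the median of the others; the mean absolute error is 1.1 kcal/mol, and 88% of the estimates lie within two kcal/mol. The card's estimate for this reaction, made without it, comes to 18.0 kcal/mol. Computed, this reaction's barrier comes to 17.0 kcal/mol. Of the card's barriers eight in ten fill a range, and this one lies inside it. The estimate came out 1.0 kcal/mol too high, a miss about as large as the card's mean error of 1.1 kcal/mol. At the saddle point, in eight of ten of the card's reactions N4-C8 measures between 2.20 Å and 2.25 Å; the card's estimate is 2.23 Å, the calculated length 2.23 Å; in eight of ten of the card's reactions N9-C2 measures between 2.10 Å and 2.16 Å; the card's estimate is 2.12 Å, the calculated length 2.12 Å. Which of the two forming bonds is the longer, the estimate has right: N4-C8.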